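A: Take this step: `[Pd:1]<-1([c:6]2c(-c3nnc(o3)S(=O)(C)=O)cccc2)(<-[P:2](C2CCCCC2)(C2CCCCC2)C2CCCCC2)([Br:5])<-[CH2:4]=[CH2:3]1>>[Pd:1]<-1([Br:5])([CH2:4][CH2:3][c:6]12c(cccc2)-c1nnc(S(=O)(=O)C)o1)<-[P:2](C1CCCCC1)(C1CCCCC1)C1CCCCC1`. Which bonds change?

B: In the drawing C6-C3 forms while Pd1-C3 breaks and Pd1-C6 loosens.

A: And the step as a whole?

B: What happens here is the shift of an aryl carbon from palladium to a bound alkene.

A: What sits on the metal?

B: In the starting complex Pd1 bears tricyclohexylphosphine and bromide. Pd1 also carries the alkene C3-C4 and the aryl carbon C6, and the ring carbon beside C6 bears an aromatic ring of carbon, nitrogen and oxygen with a methylsulfonyl group on it.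

A: Which method lies behind the account?

B: Energies and coordinates were produced by a neural network potential named OrbMol v2.

A: How do the ligands lie?

B: At the start C6 stands across Pd1 from Br5, at the end C4 from P2, and no rearranged form was examined. The alkene starts near the plane of the other ligands, so no turn from an upright form is in the barrier.

A: What did the forecaster make of this?

B: The forecaster was given the structures, the type of step, the method and a remark on the start, but no number. The forecaster reasoned that C3 could reach C6 through a four-centre arrangement, with the phosphine opposite the alkene loosening its hold and helping the shift somewhat. It judged that the neutral complex, with bromide still on the metal, made the alkene a weaker acceptor than a cationic centre would, and it expected a moderate barrier rather than a very low one. It also reasoned that the aryl ring had to turn towards the coordination plane, pressing the ortho ring against the cyclohexyl groups and adding strain. It judged that the electron-withdrawing ring made C6 a slightly poorer migrating group, though it allowed that a ring nitrogen might offer a weak stabilising contact. It expected a clearly downhill step, with a carbon-carbon sigma bond and a metal-alkyl bond replacing the alkene pi bond and the metal-aryl bond, and it reasoned that an agostic, arene or nitrogen contact would recover part of what the product lost at the metal. It expected a fairly typical saddle point, with C6-C3 still long and Pd1-C6 stretched only a little, as the aryl carbon bridged the metal and C3.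

A: What did the calculation find for the moving atoms?

B: At the saddle point C6-C3 measures 1.90 Å; it is 2.71 Å in the reactant form and 1.52 Å in the product form. Pd1-C6 is 2.01 Å in the reactant form and 2.15 Å at the transition state. Pd1-C3 stands at 2.36 Å at the saddle point, against 2.40 Å in the reactant form and 2.75 Å in the product form. C4-C3 is 1.35 Å in the reactant form, 1.43 Å in the transition structure and 1.52 Å in the product form. The angle C6-Pd1-C4 is 106° in the reactant form and 86° at the saddle point.

A: And the other two ligands?

B: At the transition state Pd1-P2 reads 2.39 Å; it is 2.31 Å in the reactant form and 2.47 Å in the product form. Pd1-Br5 goes from 2.56 Å through 2.49 Å in the transition structure to 2.46 Å.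

A: What holds the metal in the product form?

B: Pd1-C4 is 2.07 Å at the saddle and 2.03 Å in the product form. At the end C6 still fills a site on Pd1, and the drawing gives this looser hold as an arrow. 

A: Which level stands behind the energies?

B: OrbMol v2 aims to copy ωB97M-V/def2-TZVPD; a small network taught at that level on similar steps corrected its electronic energies.

A: What are the energies, then?

B: Gas-phase electronic energy is meant, measured from the starting form, where nothing else is named.

A: And the barrier itself?

B: The step takes a climb of 17.9 kcal/mol in electronic energy to the saddle point.

The barrier is that of a single initial conformer.

A: And with the thermal terms added?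

B: The step then needs a free energy barrier of 19.3 kcal/mol at 298 K and one atmosphere (low modes after Grimme).

Thermal terms come from the potential without the correction.

A: Where does the step end?

B: Counted from the start, the final form is 3.8 kcal/mol higher in electronic energy. In free energy at 298 K, the end minus the start is 4.7 kcal/mol. That leaves 14.1 kcal/mol in electronic energy for the reverse step.

A: How did the forecast fare?

B: The guess of 18.0 kcal/mol for the barrier in electronic energy came out 0.1 kcal/mol too high. The guess for end minus start in electronic energy, -11.0 kcal/mol, was 14.8 kcal/mol too low. The forecast of 2.03 Å for C6-C3 in the transition structure turned out 0.13 Å too long. The guess of 2.11 Å for Pd1-C6 in the transition structure came out 0.04 Å too short.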